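`[Ru:5]<-1([Cl:2])(<-[CH2:3]=[CH:1]1[C@@H](c1cc(O)c(OC)cc1)/C=C\c1ccc(cc1)O)(=[CH:6]C)(<-[C]1N(C=CN1c1c(C)cc(C)cc1C)c1c(C)cc(cc1C)C)[Cl:4]`

Both sides of this step carry the same groups on carbon: a methyl group on C6, and on C1 a branched substituent that holds a hydroxymethoxyphenyl ring and a hydroxystyryl arm. The step runs as follows: `[Ru:5]<-1([Cl:2])(<-[CH2:3]=[CH:1]1[C@@H](c1cc(O)c(OC)cc1)/C=C\c1ccc(cc1)O)(=[CH:6]C)(<-[C]1N(C=CN1c1c(C)cc(C)cc1C)c1c(C)cc(cc1C)C)[Cl:4]>>[Ru:5]1(<-[C]2N(C=CN2c2c(cc(C)cc2C)C)c2c(cc(cc2C)C)C)([Cl:2])([C@H:1]([C@@H](c2ccc(c(O)c2)OC)/C=C\c2ccc(O)cc2)[CH2:3][C@@H:6]1C)[Cl:4]`

The step is the closure of a four-membered ring from a ruthenium carbene and a bound alkene. In the starting complex Ru5 carries a dimesityl imidazolylidene carbene and two chloride ligands. As drawn, C6-C3 forms; the side-on hold of the alkene gives way to a bond from C1 to Ru5. The drawing leaves it out, but at the end C3 is in contact with Ru5. Behind structures and energies stands OrbMol v2, which is a neural network potential; OrbMol v2 approximates ωB97M-V/def2-TZVPD, and a small network trained at this level on similar steps corrected geometries and energies alike. The complex was treated as a singlet throughout.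

The forecaster had the drawing, the kind of step, the method and a note on the starting form, but no number. The forecaster reasoned that the bound alkene already sat near C6, leaving the step only to couple partners held on the metal, while the strongly donating imidazolylidene supported the electron-rich ring and the chlorides stayed roughly opposite one another. It judged the union of the unhindered terminal carbon C3 with C6 a favourable orientation, with the large group on C1 next to the metal and C3 as the central methylene of the ring. It expected the cost to come from crowding, as the branched group on C1 and the methyl group on C6 pressed toward the mesityl rings, lifting the barrier somewhat above that of the parent ethylene case. It weighed the new sigma bonds against the lost metal-carbon double bond and alkene pi bond, and reasoned that ring strain, congestion and contact between the arene groups and the mesityl rings at the start offset much of the gain. The forecaster expected a nearly thermoneutral step, slightly downhill. It also expected an early to central saddle point, with the forming bond still long.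

Gas-phase electronic energy is meant, measured from the first minimum. The calculation finds a climb of 1.1 kcal/mol to the saddle point. A single initial conformer underlies the barrier. For the barrier the forecast stood at 6.0 kcal/mol, 4.9 kcal/mol too high. Counted from the start, the final form is 2.3 kcal/mol lower. The guess for end minus start, -1.5 kcal/mol, ended up 0.8 kcal/mol too high. One barrier of the step, forward or back, is near the error of the method, and the electronic energies hold no zero-point energy.

The geometry follows the new ring as it closes. At the top C6-C3 is 2.09 Å, at the finish 1.60 Å. The guess for C6-C3 in the transition state, 2.15 Å, was 0.06 Å too long. C1-C3 comes to 1.41 Å at the top, against 1.36 Å at the outset and 1.57 Å at the finish. Ru5-C1 is 2.12 Å at the top and 1.96 Å at the finish, and Ru5-C3 is 2.26 Å at the top and 2.19 Å at the finish. At the top Ru5-C6 reads 1.84 Å; it is 1.81 Å at the outset and 1.94 Å at the finish. The angle C6-Ru5-C1 reads 96° at the top, against 106° at the outset and 88° at the finish, and at the top the angle Cl4-Ru5-Cl2 comes to 176°; it is 175° at the outset and 178° at the finish.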